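`CS(=O)(=O)[N:4]=[N+:9]=[N-:2].FC(F)[C:5]#[CH:6]`

I start with the groups on the reacting atoms. N4 carries a sulfonyl group, and that sulfur holds two oxygens and a methyl group. N4 is one end of a chain of three nitrogens. N9 is the middle of the chain and N2 is the other end. N9 has the formal plus charge and N2 has the formal minus charge. In the other molecule, C5 carries a difluoromethyl group and C6 carries one hydrogen. C5 and C6 share a triple bond. I write the step down now: `CS(=O)(=O)[N:4]=[N+:9]=[N-:2].FC(F)[C:5]#[CH:6]>>CS(=O)(=O)[n:4]1[n:9][n:2][cH:6][c:5]1C(F)F`. As drawn, from left to right, this step is a 1,3-dipolar cycloaddition of an azide to an alkyne.

I read the right side. Two bonds form: N4-C5 and N2-C6. So the chain closes onto the alkyne carbons. The product holds a five-membered ring. Its ring atoms are N4, N9, N2, C6 and C5. The sulfonyl group stays on N4. The difluoromethyl group stays on C5. These two groups now sit on neighbouring ring atoms. The hydrogen stays on C6, and C6 is bonded to N2. C5-C6 is drawn triple on the left and as a ring bond on the right. Every atom on the left stands on the right. Nothing leaves.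

Now I need numbers, and I settle the terms first. The level is B3LYP-D3(BJ)/def2-SVP in the gas phase, the energies are given in electronic energy and a barrier is counted from the complex of the two partners, unless something else is named. The bond orders are of Wiberg's kind, in the IAO basis.

How long are N4-C5 and N2-C6 at the opening of the stretch? Along the computed path, at 3% of the stretch of the path in which the bonds change, the electronic energy at B3LYP-D3(BJ)/def2-SVP in the gas phase is 12.9 kcal/mol above the complex of the two partners, with N4-C5 at 2.40 Å (bond order 0.07), N2-C6 at 2.52 Å (0.08).

Where does the transition state lie? The transition state lies at 33% of the stretch of the path in which the bonds change.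

I want its height. How high is the barrier? The calculation finds a barrier that comes to 19.0 kcal/mol in electronic energy above the complex of the two partners at B3LYP-D3(BJ)/def2-SVP in the gas phase. Right beside it stands a barrier that comes to 22.8 kcal/mol in electronic energy above the complex of the two partners at ωB97M-V/def2-TZVP//B3LYP-D3(BJ)/def2-SVP in the gas phase.

How far have the bond changes come there? Judged by how far the bond changes have come at the transition state, 23% on average (under 40% early, over 60% late), the transition state is early; the per cent of the stretch says where it lies on the way, which is another measure. The path runs in one stage.

I go on to the two new bonds, N4-C5 and N2-C6. What do they show past the transition state? Then, on the same path, at 51% of the stretch of the path in which the bonds change, the electronic energy at B3LYP-D3(BJ)/def2-SVP in the gas phase is 14.1 kcal/mol above the complex of the two partners, with N4-C5 at 2.00 Å (bond order 0.48), N2-C6 at 1.91 Å (0.60).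

The point at 51% of that stretch is not the path's end: its energy stands 75.6 kcal/mol above the minimum at the product end of the path. The computed path carries a -61.5 kcal/mol reaction energy in electronic energy between the minima at the two ends of the path at B3LYP-D3(BJ)/def2-SVP in the gas phase.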